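The question is how the step `O=[c:9]1[o:7][c:8](-c2cccc(-c3cc(F)cc(F)c3)c2)[n:2][s:3]1>>O=[C:9]=[O:7].Fc1cc(F)cc(-c2cccc([C:8]#[N+:2][S-:3])c2)c1` runs: in which order do the bonds change, where does the transition state lie and how high is the barrier?

C8 carries the biaryl group, a benzene ring that bears a difluorophenyl ring at its meta position, and C8 is bonded to O7 and N2 in the ring. C9 is the carbonyl carbon, and it stands between O7 and S3. N2 and S3 are bonded to each other, which closes a five-membered ring. Two bonds break, C8-O7 and S3-C9. On the product side, C9 and O7 are part of carbon dioxide, and C8, N2 and S3 make up a chain in which C8-N2 is drawn as a triple bond, with a positive formal charge on N2 and a negative one on S3. As drawn, from left to right, this step is a loss of carbon dioxide from a 1,3,4-oxathiazol-2-one to a nitrile sulfide.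

From the structures one would expect a path in one stage, through a single transition state with no intermediate. The forecaster reasoned that stable carbon dioxide and a high-energy nitrile sulfide would roughly balance each other, and it concluded that the transition state would be central. The barrier should come from stretching two sigma bonds of the ring with only limited compensation from the developing bonds. The forecaster reasoned that C8-O7 would change before S3-C9, since its cleavage would directly generate the carbon-nitrogen triple bond with help from the aryl group.

Turn now to the calculation. Energies are given in electronic energy at B3LYP-D3(BJ)/def2-SVP in the gas phase, unless something else is named, and a barrier is counted from the minimum at the reactant end of the path. The bond orders are of Wiberg's kind, in the IAO basis. The bonds to watch are C8-O7 and S3-C9: at 2% of the stretch of the path in which the bonds change the electronic energy at B3LYP-D3(BJ)/def2-SVP in the gas phase is 6.0 kcal/mol above the minimum at the reactant end of the path, with C8-O7 at 1.45 Å (bond order 0.96), S3-C9 at 1.85 Å (0.97).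

Where does the transition state lie? The transition state comes at 48% of the stretch of the path in which the bonds change. The blind forecast that the transition state would be central does not hold: judged by how far the bond changes have come, the transition state is late. Its height in the calculation is a barrier of 34.0 kcal/mol in electronic energy above the minimum at the reactant end of the path at B3LYP-D3(BJ)/def2-SVP in the gas phase. Beside it stands a barrier of 41.8 kcal/mol in electronic energy above the minimum at the reactant end of the path at ωB97M-V/def2-TZVP//B3LYP-D3(BJ)/def2-SVP in the gas phase. On the height, the blind forecast of 33.0 kcal/mol for the barrier in electronic energy above the minimum at the reactant end of the path at B3LYP-D3(BJ)/def2-SVP in the gas phase came out 1.0 kcal/mol too low, which counts as a hit.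

Do C8-O7 and S3-C9 change together or one after the other? C8-O7 is half changed at 32% of the stretch of the path in which the bonds change, and S3-C9 is half changed at 48% of that stretch. The blind forecast that C8-O7 would change before S3-C9 along the path holds: along the path C8-O7 changes before S3-C9. For the shape of the path, the forecast that the path would run in one stage holds: the path has a single stage.

Then look again at C8-O7 and S3-C9: at 99% of the stretch of the path in which the bonds change the electronic energy at B3LYP-D3(BJ)/def2-SVP in the gas phase is 19.1 kcal/mol above the minimum at the reactant end of the path, with C8-O7 at 2.49 Å (bond order 0.02), S3-C9 at 2.72 Å (0.10). At 99% of that stretch the path is not yet at its end: the energy there lies 10.7 kcal/mol above the minimum at the product end of the path. The calculation gives a reaction energy in electronic energy between the minima at the two ends of the path at B3LYP-D3(BJ)/def2-SVP in the gas phase that comes to 8.4 kcal/mol. At this level and between these minima, the step is more uphill than the rough balance that the forecaster expected. This step's reaction energy is better taken from ωB97M-V/def2-TZVP, which on the same geometries gives +17.6 kcal/mol.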